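`Fc1c(F)c(F)c(-c2cccc([C:7]3=[CH:1][C:2](=[O:5])[C:9](=[O:4])[O:6]3)c2)c(F)c1F`

The bonds at stake are O6-C9 and C9-C2: both break in `Fc1c(F)c(F)c(-c2cccc([C:7]3=[CH:1][C:2](=[O:5])[C:9](=[O:4])[O:6]3)c2)c(F)c1F>>Fc1c(F)c(F)c(-c2cccc([C:7]([CH:1]=[C:2]=[O:5])=[O:6])c2)c(F)c1F.[C-:9]#[O+:4]`. As drawn, from left to right, this step is a loss of carbon monoxide from a furan-2,3-dione to an alpha-oxoketene.

The reactant holds a five-membered ring. C9 is bonded to O6, C2 and O4, and it leaves with O4 as `[C-]#[O+]`. The remaining atoms open into the chain of `[O:5]=[C:2]=[CH:1][C:7](=[O:6])c1cccc(-c2c(F)c(F)c(F)c(F)c2F)c1`: O6-C7 rises to a double bond, C1-C7 drops to a single bond, and C2-C1 rises to a double bond, while C9-O4 rises to a triple bond in the departing carbon monoxide. The aryl group on C7 carries a pentafluorophenyl ring and stays attached to C7 in the product.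

Three questions are open. How high does the saddle point between these structures stand? How far does that height depend on the kind of energy in which it is quoted? And from which minimum is it counted?

As the convention for what comes, barriers are counted from the reactant at its lowest located minimum; unless something else is named they are given in electronic energy, in the gas phase, at ωB97M-V/def2-TZVP//B3LYP-D3(BJ)/def2-SVP. On that footing, the saddle point that opens the ring stands at a barrier of 27.9 kcal/mol in electronic energy above the reactant at its lowest located minimum at ωB97M-V/def2-TZVP//B3LYP-D3(BJ)/def2-SVP in the gas phase. This bare figure is the start of a ladder, and each rung describes the same saddle point. With zero-point energy included, the calculation reports a barrier of 25.2 kcal/mol in electronic energy with zero-point energy above the reactant at its lowest located minimum at ωB97M-V/def2-TZVP//B3LYP-D3(BJ)/def2-SVP in the gas phase. Enthalpy is the next rung, with a barrier of 25.9 kcal/mol in enthalpy above the reactant at its lowest located minimum at ωB97M-V/def2-TZVP//B3LYP-D3(BJ)/def2-SVP in the gas phase. Then comes free energy, where the harmonic treatment gives a barrier of 23.9 kcal/mol in free energy (harmonic, 1 atm) above the reactant at its lowest located minimum at ωB97M-V/def2-TZVP//B3LYP-D3(BJ)/def2-SVP in the gas phase. Read as a shift, going from electronic energy to free energy (harmonic, 1 atm) at B3LYP-D3(BJ)/def2-SVP in the gas phase lowers the barrier, counted from the reactant at its lowest located minimum, by 4.0 kcal/mol. The treatment of low modes is another choice within free energy, and the computed saddle point then stands at a barrier of 24.3 kcal/mol in free energy (low modes after Grimme, 1 atm) above the reactant at its lowest located minimum at ωB97M-V/def2-TZVP//B3LYP-D3(BJ)/def2-SVP in the gas phase.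

The standard state of a free energy for a dissolved substance is the reference concentration at which its molecules are taken to be present. With that reference, the harmonic treatment gives a barrier of 23.9 kcal/mol in free energy (harmonic, 1 M) above the reactant at its lowest located minimum at ωB97M-V/def2-TZVP//B3LYP-D3(BJ)/def2-SVP in the gas phase. The low-mode treatment on the same reference comes to a barrier of 24.3 kcal/mol in free energy (low modes after Grimme, 1 M) above the reactant at its lowest located minimum at ωB97M-V/def2-TZVP//B3LYP-D3(BJ)/def2-SVP in the gas phase.

Every figure so far starts from the reactant at its lowest located minimum. One molecule enters the step, so no complex of two partners enters the count. The minimum at the reactant end of the path is a starting point of its own, and from it the climb comes out as a barrier of 27.7 kcal/mol in electronic energy above the minimum at the reactant end of the path at ωB97M-V/def2-TZVP//B3LYP-D3(BJ)/def2-SVP in the gas phase.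

Where does the step lead? The step has a reaction energy in electronic energy between the minima at the two ends of the path at B3LYP-D3(BJ)/def2-SVP in the gas phase that comes to 18.7 kcal/mol. The same step has a reaction energy in electronic energy between the minima at the two ends of the path at ωB97M-V/def2-TZVP//B3LYP-D3(BJ)/def2-SVP in the gas phase that comes to 11.7 kcal/mol.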